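`C[c:3]1[n:9][n:10][cH:11][n:8][n:7]1.C1CC1[CH:6]=[CH2:5]>>C[C@@:3]12[N:9]=[N:10][C@@H:11]([N:8]=[N:7]1)[CH2:5][C@H:6]2C1CC1`

`C[c:3]1[n:9][n:10][cH:11][n:8][n:7]1.C1CC([CH:6]=[CH2:5])C1>>C[C@@:3]12[N:9]=[N:10][C@@H:11]([N:8]=[N:7]1)[CH2:5][C@H:6]2C1CCC1`

One class holds both reactions shown: taken from left to right as drawn, either one is a Diels-Alder reaction of an azine with an alkene or allene.

The cyclopropyl member and the cyclobutyl member start from the same azine, a six-membered ring of four nitrogen atoms and two carbon atoms, with a methyl group on one carbon. On the left-hand side of each member this azine stands beside a terminal alkene; the right-hand side of each is a single bicyclic molecule built from the two. The same two bonds form in both members: C3-C6 and C11-C5. They tie C3, the ring carbon with the methyl group, and C11, the ring carbon with hydrogen, to the two alkene carbons. No bond is lost outright. C6-C5 drops to a single bond. C3-N7, C3-N9, N8-C11 and N10-C11 each drop to a single bond, and N7-N8 and N9-N10 each rise to a double bond. Three two-atom bridges link C3 and C11 on the right-hand side. The one group that is changed sits on C6: a cyclopropyl ring in the cyclopropyl member, a cyclobutyl ring in the cyclobutyl member. On the left-hand side it stands on the alkene carbon C6, on the right-hand side on C6 bonded to C3 and C5, and so on each side directly on an atom whose bonds change.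

The four reaction energies are electronic energies, computed at B3LYP-D3(BJ)/def2-SVP; right-hand side less left-hand side, taken between the separate, relaxed molecules of the two sides: that is either member's reaction energy; which member has the lower, that is the more negative, reaction energy is said only for differences above 1.0 kcal/mol; the structures of reactants and products were optimised once, in the gas phase, and both media use them. For the reaction energy in the gas phase the calculation returns -22.2 kcal/mol for the cyclopropyl member and -23.2 kcal/mol for the cyclobutyl member: too close to call, the difference being 1.0 kcal/mol. In a conductor-like polarizable continuum model of acetonitrile the reaction energy of the cyclopropyl member is -21.5 kcal/mol and that of the cyclobutyl member -22.8 kcal/mol; the difference comes to 1.3 kcal/mol, and the lower value belongs to the cyclobutyl member. The cyclobutyl member's reaction energy less the cyclopropyl member's equals the energy of an exchange on paper, in which the cyclobutyl member's reaction runs forwards and the cyclopropyl member's backwards. As the medium changes, the cyclopropyl member's reaction energy shifts by +0.7 kcal/mol, the cyclobutyl member's by +0.4 kcal/mol; the difference between the two changes by 0.3 kcal/mol, from -1.0 kcal/mol to -1.3 kcal/mol. The count for this class covers 319 pairs built from 277 reactions: signs aside, the median is 1.5 kcal/mol for a reaction energy's shift and 0.7 kcal/mol for a difference's change, and 1.3 kcal/mol bounds the change in eight pairs out of ten; for the 233 pairs that can be ranked in the gas phase, the ranking in the conductor-like model of acetonitrile is the same in 207, reversed in none and too close to call in 26; the pairs counted for the class include this pair. On a further pair from this class, estimate the difference in the conductor-like model of acetonitrile by the one in the gas phase; eight times out of ten the two lie within 1.3 kcal/mol; the ranking is kept in 207 of 233 ranked pairs; a difference changes by 0.7 kcal/mol in the median, a reaction energy on its own shifts by 1.5 kcal/mol: at least twice as much; the counts compare one setting with the other and give no verdict on the continuum model. For this pair the rule is off by 0.3 kcal/mol, a miss within the 1.3 kcal/mol that covers eight pairs in ten; the call is too close in the gas phase; in the conductor-like model of acetonitrile the lower reaction energy belongs to the cyclobutyl member.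

How often such an estimate holds was counted on some computed cases of the class; for further cases it may hold less often.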